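What barrier does the step `COC(=O)[c:8]1[n:10][n:2][cH:9][n:1][n:5]1.Cl[C:11]#[CH:6]>>COC(=O)[C@:8]12[N:10]=[N:2][C@H:9]([N:1]=[N:5]1)[CH:6]=[C:11]2Cl` have, where does that barrier stand among the steps of its class, and what is to be allowed for on a next step of that class?

A methyl ester group sits on C8 and a hydrogen on C9 of `COC(=O)[c:8]1[n:10][n:2][cH:9][n:1][n:5]1`, while a chlorine sits on C11 and a hydrogen on C6 of `[CH:6]#[C:11]Cl`. The step drawn here, read from left to right, is a Diels-Alder reaction of an azine with an alkyne. The azine is a tetrazine, a six-membered ring of four nitrogens and two carbons, in which C8 and C9 stand opposite each other. The ring runs C8, N10, N2, C9, N1, N5. The alkyne is chloroethyne, with a triple bond between C11 and C6. Two bonds form: C8-C11 joins the ester-bearing ring carbon to the chlorine-bearing alkyne carbon, and C9-C6 joins the two hydrogen-bearing carbons. C11-C6 drops to a double bond. N5-N1 and N10-N2 each rise to a double bond. C8-N5, C8-N10, N1-C9 and N2-C9 each drop to a single bond. The product is bicyclic: C8 and C9 are its bridgeheads, linked by three bridges of two atoms each, and the new carbon bridge carries chlorine on C11 and hydrogen on C6.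

Counted from the separated molecules: electronic energies, gas phase, geometries from B3LYP-D3(BJ)/def2-SVP throughout. This step's barrier reads 18.5 kcal/mol at M06-2X/def2-TZVP and 18.3 kcal/mol at ωB97M-V/def2-TZVP, a move by -0.2 kcal/mol. In its class 182 steps are computed alike, median move -0.2 kcal/mol; eight of ten moves range from -0.7 kcal/mol to +0.2 kcal/mol: this step lies inside that span. The class's median move, -0.2 kcal/mol, is slight, and the allowance is what counts; for a next step of this class computed alike, add the class's median to its barrier at M06-2X/def2-TZVP and allow 0.5 kcal/mol either way for the barrier at ωB97M-V/def2-TZVP: eight of ten or more of the counted steps lay inside. This step itself: 18.5 kcal/mol at M06-2X/def2-TZVP against 18.3 kcal/mol at ωB97M-V/def2-TZVP, 0.2 kcal/mol apart; with the median added 18.3 kcal/mol, 0.0 kcal/mol apart: within the allowance. The 182 steps counted do not include this step.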